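The bonds to be made and changed are named by the atom labels of the reaction as drawn, `C=CC[N:1]=[N+:6]=[N-:7].NC(=O)[CH:4]=[CH2:8]>>C=CC[N:1]1[N:6]=[N:7][C@@H:4](C(N)=O)[CH2:8]1`. As drawn, from left to right, this step is a 1,3-dipolar cycloaddition of an azide to an alkene. Two bonds form, N1-C8 and N7-C4, and none of the drawn bonds breaks outright. N1-N6 drops to a single bond, and C8-C4 drops to a single bond. N6-N7 is drawn as a double bond on both sides of the arrow. The azide is allyl azide, a chain of three nitrogens: N1 is joined to the allyl group, the middle atom N6 has a formal positive charge, and the end atom N7 has a formal negative charge. The alkene is acrylamide, with C4 and C8 as the two carbons of its double bond. C4 bears one hydrogen and the carboxamide group, and C8 is a methylene end with two hydrogens. N1, the nitrogen with the allyl group, bonds to the methylene end C8, and N7 bonds to C4, the carbon with the carboxamide group. N6 bonds to neither carbon. The allyl group has a carbon-carbon double bond of its own, and that bond stands unchanged in the product. At the saddle point the reacting atoms N1, N6, N7, C4 and C8 form a ring of five atoms. The product is a neutral ring of five atoms, three nitrogens and two carbons, closed by the new bonds N1-C8 and N7-C4. N1 now bears the allyl group, N6 and C8, and C4, drawn in one configuration as a stereocentre, bears hydrogen, the carboxamide group, N7 and C8. The geometries come from B3LYP-D3(BJ)/def2-SVP; the barriers, electronic energies in the gas phase, count from the separated molecules. This step's barrier is 15.6 kcal/mol at M06-2X/def2-TZVP and 13.8 kcal/mol at ωB97M-V/def2-TZVP: it moves by -1.8 kcal/mol. Its class, 443 steps computed alike, has a median of -2.4 kcal/mol for that change, with eight of ten from -2.7 kcal/mol to -1.9 kcal/mol: this step lies over the upper end of that span. The barrier at M06-2X/def2-TZVP with the class's median added came within 0.5 kcal/mol of the barrier at ωB97M-V/def2-TZVP in eight of ten or more of these steps: allow for as much on a next step of the class. For this step the sum is 13.2 kcal/mol and the barrier at ωB97M-V/def2-TZVP 13.8 kcal/mol: 0.6 kcal/mol apart, outside the allowance.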